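`C/[CH:7]=[CH:8]\N.C[CH2:4][CH:2]=O`

An amino group sits on C8 and a methyl group on C7, the two carbons of the double bond in the enamine `C/[CH:7]=[CH:8]\N`. Each of these carbons also bears one hydrogen, and the amino and methyl groups are drawn on the same side of the double bond. In propanal, `C[CH2:4][CH:2]=O`, C2 is the carbonyl carbon, bearing the oxygen and one hydrogen, and C4 is the methylene carbon next to it, bearing a methyl group. Neither molecule carries a formal charge. The reaction as drawn is `C/[CH:7]=[CH:8]\N.C[CH2:4][CH:2]=O>>C[CH:7]([CH:8](N)[CH:2]=O)[CH2:4]C`.

A class means here the same pattern of bonds that form, break or change their order, between the same elements; its members are steps of two public data sets, computed anew.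

Which bonds change? The bond C4-C7 forms, and the bond C2-C8 forms as well. C4-C2 breaks: this is the carbon-carbon bond that joins the carbonyl carbon to its methylene neighbour in propanal. C8-C7 drops to a single bond. The two reactant molecules become one, and the double bond of the enamine ends up inserted between the two carbons that were bonded in the aldehyde.

Which atoms stay out of the change? No hydrogen changes its atom. The oxygen stays on C2 as a carbonyl oxygen, and the nitrogen stays on C8 as an amino group.

What shape do the reacting atoms take at the saddle point? C2, C4, C7 and C8 form a ring of four atoms there.

What is new in the product? In `C[CH:7]([CH:8](N)[CH:2]=O)[CH2:4]C`, C8 bears a formyl group beside its amino group and hydrogen, and C7 bears an ethyl group beside its methyl group and hydrogen.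

Gas phase, electronic energies, barriers from the separated molecules; the geometries come from B3LYP-D3(BJ)/def2-SVP. At B3LYP/def2-SVP this step's barrier is 70.8 kcal/mol, at B3LYP-D3(BJ)/def2-SVP 63.7 kcal/mol: a move by -7.1 kcal/mol. Among the 189 steps of its class computed alike the median move is -7.1 kcal/mol; between -8.6 kcal/mol and -5.6 kcal/mol lie eight of ten: this step lies inside that span. The barrier at B3LYP/def2-SVP with the class's median added came within 1.5 kcal/mol of the barrier at B3LYP-D3(BJ)/def2-SVP in eight of ten or more of these steps: allow for as much on a next step of the class. For this step too the sum came within the allowance: 63.7 kcal/mol, 0.0 kcal/mol from its barrier at B3LYP-D3(BJ)/def2-SVP; taken as it is, the barrier at B3LYP/def2-SVP misses that at B3LYP-D3(BJ)/def2-SVP by 7.1 kcal/mol; this step is one of the 189 steps counted.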